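B: What does this step cost, and what does its transition state look like?

A: As drawn: `C1CC2CC[N:1]1[C@H](C2)CNC(=O)c1cc2c(OCCO2)cc1.C[CH2:7][Br:3]>>C[CH2:7][N@+:1]12CC[C@H](CC1)C[C@@H]2CNC(=O)c1ccc2c(c1)OCCO2.[Br-:3]`

B: What kind of step is it?

A: The step is a halide displacement at carbon by a tertiary amine.

B: Which bonds change?

A: N1-C7 forms and C7-Br3 breaks. The rest of the skeleton keeps its connections.

B: What sits on the reacting atoms?

A: In the substrate, N1 is the bridgehead nitrogen of a bicyclic amine, bonded to three ring carbons. One of those carbons carries a methylene joined to the amide nitrogen. The amide carbonyl carbon is bonded to a benzene ring, which is fused to a six-membered ring holding two oxygens. In the bromoethane, C7 is a methylene bearing a methyl group and Br3. Both reactants are neutral. In the product, N1 bears four carbons and a formal positive charge, and Br3 is bromide.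

B: How long are the two bonds at the saddle point, and how straight is the arrangement around C7?

A: The saddle point shows lengths of 1.99 Å for N1-C7 and 2.52 Å for C7-Br3 in the transition structure, with an angle N1-C7-Br3 of 162° in the transition structure. For comparison, the calculation returns C7-Br3 at 1.96 Å at the start of the path and an N1-C7 distance of 1.51 Å at the product end.

B: And how far has each bond changed at the transition state?

A: Here bond orders (Wiberg) and charges come from GFN2-xTB. The computed structure has an N1-C7 bond order of 0.35 at the saddle point and a C7-Br3 bond order of 0.53.

B: Which partner gives up charge, the substrate or the bromoethane?

A: In the calculation, the substrate has given up charge at the saddle point, and the bromoethane has taken up charge at the transition state.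

B: Now the cost. How high is the barrier?

A: For energies, barriers count from the partners' complex, as gas-phase electronic energy, where nothing else is named. A neural network potential named OrbMol v2 yielded both geometries and energies. The calculation gives this step a 26.2 kcal/mol barrier. The path was traced from one initial conformer. The potential imitates ωB97M-V/def2-TZVPD.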